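The bond to be made in `C[Si](C)(C)[C:5](=[CH2:4])[CH-:2][N+:7]#[C:9]C>>C[Si](C)(C)[C:5]1=[CH:2][N:7]=[C:9](C)[CH2:4]1` is C9-C4, and the bonds that have to give up bond order as drawn are C9-N7 and C5-C4, one at each end of the same chain. As drawn, from left to right, this step is a 1,5-electrocyclisation of a C-vinyl nitrile ylide. The reactant is an open chain of five heavy atoms, C4, C5, C2, N7 and C9 in that sequence, and the two atoms that have to meet are its termini. C4 is a terminal methylene carbon, joined by a double bond to C5. C5 bears the trimethylsilyl group and has C2 as its third neighbour. C2 bears one hydrogen and the formal negative charge. N7 bears the formal positive charge and is joined to C2 by a single bond and to C9 by a triple bond. C9 has two neighbours in the reactant, N7 and a methyl group. In the step, C5-C4 drops to a single bond. C2-C5 rises to a double bond. The triple bond C9-N7 becomes a double bond. C2-N7 is drawn as a single bond on both sides of the arrow. Every hydrogen stays on its carbon, the silyl group stays on C5 and the methyl group stays on C9. The product `C[C:9]1=[N:7][CH:2]=[C:5]([Si](C)(C)C)[CH2:4]1` carries formal charges on none of its atoms and holds a new five-membered ring of C9, C4, C5, C2 and N7, with C4 as the methylene carbon of that ring.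

Electronic energies in the gas phase, barriers from the reactant at its lowest located minimum; both levels on geometries from B3LYP-D3(BJ)/def2-SVP. This step's barrier is 13.4 kcal/mol at B3LYP-D3(BJ)/def2-SVP and 10.2 kcal/mol at ωB97M-V/def2-TZVP: it moves by -3.2 kcal/mol. Its class, 66 steps computed alike, has a median of -2.7 kcal/mol for that change, with eight of ten from -3.4 kcal/mol to -2.2 kcal/mol: this step lies inside that span. Add the class's median to a barrier at B3LYP-D3(BJ)/def2-SVP: in eight of ten or more of these steps the sum lay within 0.7 kcal/mol of the barrier at ωB97M-V/def2-TZVP; on a next step of the class allow for as much. For this step too the sum came within the allowance: 10.7 kcal/mol, 0.5 kcal/mol from its barrier at ωB97M-V/def2-TZVP; taken as it is, the barrier at B3LYP-D3(BJ)/def2-SVP misses that at ωB97M-V/def2-TZVP by 3.2 kcal/mol; this step is one of the 66 steps counted.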